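The reactant `[CH2:7]=[C:1](O)[NH:9][C:8](N)=O` is a chain built around one nitrogen. N9 carries a hydrogen and links two carbons. On one side stands C8, a carbonyl carbon that also bears an amino group. On the other side stands C1, which bears a hydroxyl group and is drawn with a double bond to the terminal methylene carbon C7. In the product `[H]/[N:9]=[C:1](\O)[CH2:7][C:8](N)=O` the carbamoyl group sits on C7, and N9 keeps its hydrogen. The labelled reaction is `N[C:8](=O)[NH:9][C:1](O)=[CH2:7]>>[H]/[N:9]=[C:1](\O)[CH2:7][C:8](N)=O`. Reading the two drawings against each other gives the bond changes. C8-C7 forms. N9-C8 breaks. N9-C1 rises to a double bond, and C1-C7 drops to a single bond. C8 thus moves from one end of the unit made of N9, C1 and C7 to the other end, and at the transition state the reacting atoms C8, N9, C1 and C7 form a ring of four atoms.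

From the structures alone a forecaster tried to foresee how this migration runs. The forecaster reasoned that the hydroxyl group on C1 pushes electron density toward C7, so that C7 would act as a carbon nucleophile toward the carbonyl carbon C8. It therefore expected the new carbon-carbon bond to build up while the carbonyl oxygen took up negative charge, and it expected the bond from nitrogen to C8 to lengthen and break only afterwards. The forecaster pictured one transition state on a path that would show an addition-like part and then an elimination-like part. The forecaster argued that the four-membered arrangement would give poor overlap and that the enol would give up its conjugation with nitrogen, so the barrier was expected to be high. The forecaster thought the product would lie below the reactant, and it expected the transition state to stand roughly midway along the path.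

Two conventions come before the numbers: bond orders are Wiberg bond orders in the IAO basis, and what follows is electronic energy at B3LYP-D3(BJ)/def2-SVP in the gas phase wherever nothing else is named, with each barrier counted from the minimum at the reactant end of the path. The path can now be followed from the reactant end, with attention on the gap between C7 and C8 and on the bond that ties C8 to N9. In the calculation, 25% into the stretch of the path in which the bonds change, the electronic energy at B3LYP-D3(BJ)/def2-SVP in the gas phase stands at 33.8 kcal/mol above the minimum at the reactant end of the path; C8-C7 is 2.31 Å long (bond order 0.08), N9-C8 is 1.50 Å long (0.89). The next thing to locate is the top of the path, where the transition state lies at 52% of the stretch of the path in which the bonds change. On its position: the blind forecast that the transition state would be central holds: judged by how far the bond changes have come, the transition state is central. The height of that top comes out as a 58.1 kcal/mol barrier in electronic energy above the minimum at the reactant end of the path at B3LYP-D3(BJ)/def2-SVP in the gas phase. A single-point energy on the same geometries gives a 56.9 kcal/mol barrier in electronic energy above the minimum at the reactant end of the path at ωB97M-V/def2-TZVP//B3LYP-D3(BJ)/def2-SVP in the gas phase. Set against the computed height, the blind forecast of 42.0 kcal/mol for the barrier in electronic energy above the minimum at the reactant end of the path at B3LYP-D3(BJ)/def2-SVP in the gas phase was 16.1 kcal/mol too low. How do the two main bond changes sit relative to each other? For the new bond, C8-C7 is half changed at 51% of the stretch of the path in which the bonds change, and for the old one, N9-C8 is half changed at 59% of that stretch. As for the sequence, the blind forecast that C8-C7 would change before N9-C8 along the path has the numbers leaning in its favour: they put C8-C7 ahead, though not by enough on every measure for a firm call. The forecast that the path would run in two stages does not hold: along the path the bonds change in one stage. What remains is the product end of the stretch, where the same two distances are worth reading again: 98% into the stretch of the path in which the bonds change, the electronic energy at B3LYP-D3(BJ)/def2-SVP in the gas phase stands at 22.4 kcal/mol above the minimum at the reactant end of the path; C8-C7 is 1.60 Å long (bond order 0.90), N9-C8 is 2.17 Å long (0.08).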